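`CO[C:5]([CH:8]=[CH2:2])=[CH2:6].Clc1ccccc1[CH:3]=[O:7]`

Let us start with what hangs on the labelled atoms. In the diene a methoxy group sits on C5, and C5 is bonded to the methylene end C6; the other methylene end, C2, is bonded to C8, which carries a single hydrogen. In the aldehyde the carbonyl carbon C3 bears an ortho-chlorophenyl ring and is double-bonded to O7. Let us write the step out: `CO[C:5]([CH:8]=[CH2:2])=[CH2:6].Clc1ccccc1[CH:3]=[O:7]>>CO[C:5]1=[CH:8][CH2:2][O:7][C@@H:3](c2ccccc2Cl)[CH2:6]1`. The step drawn here, read from left to right, is a hetero-Diels-Alder reaction of a diene with a heterodienophile.

Reading the drawing, two bonds form, C6-C3 and C2-O7. C3-O7 drops to a single bond, C5-C8 rises to a double bond, and C6-C5 and C8-C2 drop to single bonds. The product has a six-membered ring made of C5, C8, C2, O7, C3 and C6, with the methoxy group on C5 and the chlorophenyl ring on C3.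

Our structures all come from one optimisation: the saddle point and the minima on both sides were optimised at B3LYP-D3(BJ)/def2-SVP in gas phase. At that saddle point the reacting atoms form a ring of six atoms, and the transition state is exo. Every other level we come to is a single point on those structures. Our questions are plain ones. How high is the barrier at the geometry's own level, what is the reaction energy there, and how far do these numbers differ from level to level?

What follows is electronic energy at B3LYP-D3(BJ)/def2-SVP in the gas phase, with each barrier counted from the separated molecules, wherever nothing else is named. For the climb to the saddle point, the calculation finds a barrier of 17.3 kcal/mol at B3LYP-D3(BJ)/def2-SVP in the gas phase, in electronic energy, above the separated molecules. The step as a whole comes with a reaction energy of -25.5 kcal/mol at B3LYP-D3(BJ)/def2-SVP in the gas phase, in electronic energy, between the separate, relaxed molecules of the two sides.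

Now we keep the functional and change only the basis set. On those geometries we now have a barrier of 21.1 kcal/mol at B3LYP-D3(BJ)/def2-TZVP//B3LYP-D3(BJ)/def2-SVP in the gas phase, in electronic energy, above the separated molecules. For the step as a whole we write down a reaction energy of -19.0 kcal/mol at B3LYP-D3(BJ)/def2-TZVP//B3LYP-D3(BJ)/def2-SVP in the gas phase, in electronic energy, between the separate, relaxed molecules of the two sides. On the board, the shift reads like this: going from B3LYP-D3(BJ)/def2-SVP to B3LYP-D3(BJ)/def2-TZVP//B3LYP-D3(BJ)/def2-SVP, in electronic energy in the gas phase, raises the barrier, counted from the separated molecules, by 3.8 kcal/mol.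

Next we hold that basis set and change the functional. Here the saddle point stands at a barrier of 22.9 kcal/mol at M06-2X/def2-TZVP//B3LYP-D3(BJ)/def2-SVP in the gas phase, in electronic energy, above the separated molecules. The two ends of the step are separated by a reaction energy of -27.1 kcal/mol at M06-2X/def2-TZVP//B3LYP-D3(BJ)/def2-SVP in the gas phase, in electronic energy, between the separate, relaxed molecules of the two sides. Against the geometry's own level, going from B3LYP-D3(BJ)/def2-SVP to M06-2X/def2-TZVP//B3LYP-D3(BJ)/def2-SVP, in electronic energy in the gas phase, raises the barrier, counted from the separated molecules, by 5.6 kcal/mol.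

The remaining level differs from the geometry's own level in both functional and basis set. On the same geometries it comes to a barrier of 22.0 kcal/mol at ωB97X-D/6-311+G(d,p)//B3LYP-D3(BJ)/def2-SVP in the gas phase, in electronic energy, above the separated molecules. The two ends of the step now have a reaction energy of -26.3 kcal/mol at ωB97X-D/6-311+G(d,p)//B3LYP-D3(BJ)/def2-SVP in the gas phase, in electronic energy, between the separate, relaxed molecules of the two sides between them. For this pair of levels, going from B3LYP-D3(BJ)/def2-SVP to ωB97X-D/6-311+G(d,p)//B3LYP-D3(BJ)/def2-SVP, in electronic energy in the gas phase, raises the barrier, counted from the separated molecules, by 4.7 kcal/mol.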